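`O=[C:1]([CH3:7])[C@H:2]1CN1`

How far is the barrier of this step corrected, and what margin should I keep on a further step of its class?

The ring in which the bonds change holds four atoms at the saddle point, C1, C7, H7 and C2, and the reaction that passes through it is `O=[C:1]([CH3:7])[C@H:2]1CN1>>O=[C:1]=[CH2:7].C1N[CH2:2]1`. In this step a carbon-hydrogen bond forms, a carbon-carbon bond breaks, a carbon-hydrogen bond breaks and a carbon-carbon single bond becomes a double bond; the steps of its class, steps that start from one molecule, taken from two public data sets and computed anew, all share this pattern of bonds between the same elements. Of a structure only the changing bonds, and which of them have an atom in common, decide on membership; 10 non-hydrogen atoms is the largest member's size.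

Let us take the drawing atom by atom. The reactant, `[CH3:7][C:1](=O)[C@H:2]1CN1`, is an aziridine that bears an acetyl group, and no atom in it carries a formal charge. C1 is the carbonyl carbon, with a double bond to oxygen and single bonds to C7 and C2. C7 is the methyl carbon, bearing H7 and two further hydrogens. C2 is a stereocentre in the three-membered ring, bonded to the ring nitrogen and the ring methylene carbon, and it bears one hydrogen of its own.

In this one step, C7-H7 breaks, C2-H7 forms, C1-C2 breaks and C7-C1 rises to a double bond. One molecule gives two. The first product is ketene, `[CH2:7]=[C:1]=O`, in which C1 now has double bonds to both oxygen and C7. The second is the parent aziridine, `C1[CH2:2]N1`, in which C2 is a methylene carbon bearing the former H7.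

B3LYP-D3(BJ)/def2-SVP, gas phase, for energies, geometries and harmonic frequencies alike; in this class one molecule passes through the saddle point, and both barriers count from the minimum at the reactant end of the path. At absolute zero the vibrations still hold energy, the zero-point energy; its change up to the saddle point corrects the electronic barrier. In electronic energy the barrier is 89.2 kcal/mol, with zero-point energy 84.7 kcal/mol: this step's correction comes to -4.5 kcal/mol. 270 steps of the class are counted: their median correction is -3.7 kcal/mol, and four of five run from -5.7 kcal/mol to -2.9 kcal/mol; this step's correction lies inside that range. The rule to carry over: electronic barrier less 3.7 kcal/mol gives the barrier with zero-point energy, within 2.0 kcal/mol for at least four in five counted steps. 89.2 kcal/mol less 3.7 kcal/mol leaves 85.5 kcal/mol; computed: 84.7 kcal/mol; the gap, 0.8 kcal/mol, lies inside the margin.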